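Take the bonds that have to be made and broken: in `CC(C)C[C:2]1=[CH:7][C@@H:1](C)[C:9](=[O:8])[CH2:5]1>>CC(C)C[C:2](/[CH:7]=[CH:1]\C)=[CH2:5].[C-:9]#[O+:8]`, C1-C9 and C5-C9 have to break, and no two atoms that start apart end up bonded. The step drawn here, read from left to right, is a cheletropic loss of carbon monoxide from a cyclic ketone to a diene. What is the reactant? It is a five-membered ring ketone. C9 carries the carbonyl oxygen O8 and sits between C1 and C5, and C2 and C7 complete the ring, joined by a double bond. What sits at these atoms? C1 is a stereocentre with a methyl group and one hydrogen, C5 is a methylene, C7 bears one hydrogen, and C2 bears an isobutyl group. And the products? One is carbon monoxide, drawn with a negative charge on C9 and a positive charge on O8; C9-O8 rises to a triple bond. The other is an open-chain diene. In it, C1-C7 rises to a double bond, drawn cis, and C2-C5 rises to a double bond, while C7-C2 drops to a single bond. C5 ends as a methylene terminus, and C1 has lost its stereocentre. Every structure stays as optimised in the gas phase; a solvent model changes the energy alone; every barrier is taken from the reactant at its lowest located minimum; all barriers rest on electronic energies from B3LYP-D3(BJ)/def2-SVP. The barrier of this step is 57.3 kcal/mol in the gas phase, 58.5 kcal/mol in a conductor-like polarizable continuum model of toluene: the change of medium shifts the barrier by +1.2 kcal/mol. With 453 steps of this class counted, the median of the shifts is +1.1 kcal/mol, and +0.6 kcal/mol to +1.4 kcal/mol is the span of eight in ten; this step is one of the counted; it lies within that span. When a further step of the class is taken up, the barrier in the gas phase plus 1.1 kcal/mol serves as the estimate of the one in the conductor-like model of toluene, in most cases within 0.5 kcal/mol, the span's greatest distance from the median; what the margin covers is the shift's spread among the counted steps, not a model's error. For the step at hand, 57.3 kcal/mol plus 1.1 kcal/mol gives 58.4 kcal/mol, beside 58.5 kcal/mol computed in the conductor-like model of toluene, a distance of 0.1 kcal/mol, inside the margin; had nothing been added, 1.2 kcal/mol would lie between the two.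

How often such an estimate holds was counted on some computed cases of the class; for further cases it may hold less often.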